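How high is the barrier in front of the one new bond that this step makes?

The reaction as drawn is `O=C(Nc1ccc(cc1)Cl)C(N(c1[c:7]n(nc1)CC)C[CH:2]=[CH2:6])=O>>c1cc(NC(C(=O)N2C[C@@H:2]([CH2:6])[c:7]3c2cnn3CC)=O)ccc1Cl`.

The drawing shows a closure of a five-membered ring by an aryl radical onto an allyl group.

Which bonds have to change? On the left, C7 is a carbon of a five-membered ring with two adjacent nitrogens, and it carries the unpaired electron. C2 and C6 are the two carbons of the double bond. Between the two sides, C2-C7 forms and C6-C2 turns into a single bond. On the right, C6 is a methylene carbon with the unpaired electron.

What sits on or next to the reacting atoms? C7 has the ethyl-bearing nitrogen on one side. On its other side stands the ring carbon that holds the amide nitrogen. That nitrogen also carries the chain with two carbonyl groups, which finishes in the chlorophenyl amide. C2 has one hydrogen and a methylene group that ties it back to the same nitrogen. The product therefore has a new five-membered ring, fused to the old one.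

How long is the forming bond at the transition state? The calculation gives a C2-C7 separation of 2.27 Å at the saddle, and the product structure has C2-C7 measuring 1.50 Å at the product end.

And what of the double bond? The optimised structures have C6-C2 at 1.32 Å in the path's first minimum, C6-C2 measuring 1.35 Å at the saddle and C6-C2 measuring 1.48 Å in the path's last minimum.

That leaves the energies. For these, the scale is gas-phase free energy (1 atm, 298 K, Grimme's treatment of low modes), from the starting minimum. OrbMol v2 (a neural network potential) produced both geometries and energies.

How high is the climb? This ring closure has a 5.2 kcal/mol barrier. The barrier comes from a single starting conformer.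

Where does the step finish? Its balance comes out as a -32.6 kcal/mol reaction energy between the minima at either end. The potential was fitted to ωB97M-V/def2-TZVPD.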